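`C[Si-:1](C)[S@H+:7]Cc1ccc(Br)cc1`

Si1-H7 and S7-H7 are the two bonds at stake in `C[Si-:1](C)[S@H+:7]Cc1ccc(Br)cc1>>C[SiH:1](C)[S:7]Cc1ccc(Br)cc1`. As drawn, from left to right, this step is a shift of a hydrogen from sulfur to silicon in the Lewis adduct of a silylene with a single thiol molecule, the second half of the insertion into the S-H bond, computed in the gas phase. Read from left to right, Si1-H7 is the bond to be made and S7-H7 the bond to be broken, and H7 is the atom they share. The left-hand species is neutral overall and carries two formal charges: a negative one on Si1 and a positive one on S7. Si1 there has three bonds and a lone pair, and it bears two methyl groups alongside its bond to S7. S7 has three bonds and one lone pair. One of its bonds goes to H7, and its third substituent is a para-bromobenzyl group, in which a methylene carbon ties S7 to a benzene ring with bromine at the opposite position. The drawing also assigns S7 a definite configuration in this species. The right-hand species is a neutral silane with a sulfide sulfur on silicon, and its drawing has no formal charges. Si1 has four bonds in it, the new one going to the former H7, and its lone pair is gone. S7 has two bonds and two lone pairs, H7 is lost from it, and the drawn configuration at S7 is gone as well. Energies, geometries and harmonic frequencies alike come from B3LYP-D3(BJ)/def2-SVP, gas phase; in this class one molecule becomes another; the two reaction energies told here are taken between the reactant and the product, each at its lowest located minimum, as the product side's energy less the reactant side's. The correction of this step is +0.8 kcal/mol: its reaction energy is -53.3 kcal/mol in electronic energy and -52.5 kcal/mol with zero-point energy. Every vibration keeps some energy even at absolute zero, its zero-point energy, and the correction is the change of that energy; the number of molecules stays the same, so no free motion is traded for vibration: the correction comes from vibrations that have grown stiffer or softer. Across all classes, over 17,607 computed steps in which one molecule becomes another (none larger than 26 non-hydrogen atoms), the corrections have their median at 0.0 kcal/mol; -0.9 kcal/mol to +1.9 kcal/mol holds four in five; for any such step of a class not counted here the rule by the count of molecules lets the electronic reaction energy stand as the estimate; margin 1.9 kcal/mol. Counting this class alone, 141 steps give a median correction of +0.8 kcal/mol, four in five between +0.7 kcal/mol and +1.0 kcal/mol; this step's own correction lies inside that range. On a further step of the class the estimate of the reaction energy with zero-point energy is its electronic reaction energy plus 0.8 kcal/mol, with a margin of 0.2 kcal/mol, and at least four in five of the counted corrections lie that near the median; both margins are on the correction between the two kinds of energy, neither on the level's own error. Here the rule by the count of molecules leaves -53.3 kcal/mol as it stands, and the calculation gives -52.5 kcal/mol: a gap of 0.8 kcal/mol, inside that rule's margin of 1.9 kcal/mol. With the class's median, -53.3 kcal/mol plus 0.8 kcal/mol, the estimate for this step, -52.5 kcal/mol, meets the computed value to the tenth; of the two the class's rule lands nearer.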